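Notes to self on the allyl transfer `C1CO[B:4]([CH2:1][CH:7]=[CH2:9])O1.FC(F)(F)[CH:5]=[O:6]>>FC(F)(F)[C@@H:5]([CH2:9][CH:7]=[CH2:1])[O:6][B:4]1OCCO1`. Start with what sits on the reacting atoms. B4 in `[CH2:9]=[CH:7][CH2:1][B:4]1OCCO1` is part of a five-membered ring with two oxygens and also carries the allyl chain through C1. The chain runs from C1 through C7 to the terminal methylene end C9. In `[O:6]=[CH:5]C(F)(F)F` the carbonyl carbon C5 carries a trifluoromethyl group and one hydrogen, and O6 is the carbonyl oxygen.

Reading reactants against product: C9-C5 forms, B4-O6 forms, C1-B4 breaks. C7-C1 rises to a double bond, C9-C7 drops to a single bond, O6-C5 drops to a single bond. The reacting atoms form a ring of six at the transition state, and the path treated is the boat.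

What would one say from the structures alone? The forecaster reasoned that the trifluoromethyl group leaves C5 very short of electrons, so that the aldehyde should be an excellent partner. It reasoned that the two ring oxygens only partly satisfy B4, so that boron should still accept O6 readily. The forecaster thought the boat would cost something in eclipsing against a chair, so the barrier was expected to sit somewhat above a low chair value. For the reaction energy, the forecaster argued that a weak carbonyl pi bond and a carbon-boron bond would be traded for a carbon-carbon single bond and a very strong boron-oxygen bond. It also thought the trifluoromethyl group should destabilise the aldehyde against the product, so the step was expected to release a lot of energy.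

Convention before any number: what follows is electronic energy at ωB97M-V/def2-TZVP on geometries from B3LYP-D3(BJ)/def2-SVP in the gas phase wherever nothing else is named, with each barrier counted from the separated molecules. For the boat saddle point the calculation gives an 8.8 kcal/mol barrier in electronic energy above the separated molecules at ωB97M-V/def2-TZVP//B3LYP-D3(BJ)/def2-SVP in the gas phase. The blind forecast of 12.0 kcal/mol for the barrier in electronic energy above the separated molecules at ωB97M-V/def2-TZVP//B3LYP-D3(BJ)/def2-SVP in the gas phase came out 3.2 kcal/mol too high. Across the whole step the computed result is a reaction energy of -51.1 kcal/mol in electronic energy between the separate, relaxed molecules of the two sides at ωB97M-V/def2-TZVP//B3LYP-D3(BJ)/def2-SVP in the gas phase. On that quantity, the blind forecast of -33.0 kcal/mol for the reaction energy in electronic energy between the separate, relaxed molecules of the two sides at ωB97M-V/def2-TZVP//B3LYP-D3(BJ)/def2-SVP in the gas phase came out 18.1 kcal/mol too high.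

Now the starting point of the count. The two partners form a complex on the way in, and taking that as zero leaves a 14.1 kcal/mol barrier in electronic energy above the complex of the two partners at ωB97M-V/def2-TZVP//B3LYP-D3(BJ)/def2-SVP in the gas phase. At the geometry's own level, counted from the complex of the two partners the barrier in electronic energy at B3LYP-D3(BJ)/def2-SVP in the gas phase is 8.5 kcal/mol higher than counted from the separated molecules. The depth of the complex is no sharp number here: in a double-zeta basis close partners borrow each other's basis functions, and that lowers both the complex and the transition state by a few kcal/mol against the separated molecules.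

Next, the same geometries at other levels: with the saddle point and the minima on both sides kept as optimised at B3LYP-D3(BJ)/def2-SVP, the barrier in electronic energy above the separated molecules in the gas phase comes to 2.3 kcal/mol at B3LYP-D3(BJ)/def2-SVP, 11.2 kcal/mol at B3LYP/6-31G(d), 6.7 kcal/mol at M06-2X/6-311+G(d,p), 5.9 kcal/mol at ωB97X-D/def2-SVP and 8.8 kcal/mol at ωB97M-V/def2-TZVP. As shifts against the geometry's own level, going from B3LYP-D3(BJ)/def2-SVP to B3LYP/6-31G(d)//B3LYP-D3(BJ)/def2-SVP, in electronic energy in the gas phase, raises the barrier, counted from the separated molecules, by 8.9 kcal/mol. Likewise, going from B3LYP-D3(BJ)/def2-SVP to M06-2X/6-311+G(d,p)//B3LYP-D3(BJ)/def2-SVP, in electronic energy in the gas phase, raises the barrier, counted from the separated molecules, by 4.4 kcal/mol, and going from B3LYP-D3(BJ)/def2-SVP to ωB97X-D/def2-SVP//B3LYP-D3(BJ)/def2-SVP, in electronic energy in the gas phase, raises the barrier, counted from the separated molecules, by 3.6 kcal/mol.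

Solvent models close the list. For acetonitrile, going from the gas phase to a conductor-like polarizable continuum model of acetonitrile at B3LYP-D3(BJ)/def2-SVP, in electronic energy, raises the barrier, counted from the separated molecules, by 1.7 kcal/mol, and going from the gas phase to the SMD (solvation model based on density) continuum model of acetonitrile at B3LYP-D3(BJ)/def2-SVP, in electronic energy, raises the barrier, counted from the separated molecules, by 1.7 kcal/mol. For toluene, going from the gas phase to a conductor-like polarizable continuum model of toluene at B3LYP-D3(BJ)/def2-SVP, in electronic energy, moves the barrier, counted from the separated molecules, by 0.9 kcal/mol, which counts as about the same.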